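I start with the drawn reactant, `CC(=O)O/[CH:4]=[CH:3]/[CH2:9][O:5][CH:2]=[CH2:6]`. An acetoxy group sits on C4. C4 is doubly bonded to C3, and C3 carries the methylene C9. C9 hangs on the ether oxygen O5, and O5 carries the vinyl group made of C2 and C6. The product is `CC(=O)O[C@H:4]([CH2:6][CH:2]=[O:5])[CH:3]=[CH2:9]`. So I can read the changes directly. C6-C4 forms. O5-C9 breaks. C2-O5 rises to a double bond and becomes the aldehyde. C9-C3 rises to a double bond. C6-C2 drops to a single bond, and C3-C4 drops to a single bond. The reacting atoms form a ring of six atoms at the transition state, and its shape is a chair.

How high is the climb? The forecaster reasoned that the oxygen on C4 would help the carbon receiving the new bond. It thought the acetyl group would temper that help. It expected a barrier close to that of the unsubstituted parent ether, perhaps a little below. For the reaction energy, the forecaster reasoned that trading a carbon-carbon double bond for a carbonyl should pay well. It expected the loss of the enol ester conjugation and the less substituted new alkene to trim that payoff.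

Now I need a convention: unless something else is named, an energy here is an electronic energy at ωB97M-V/def2-TZVP on geometries from B3LYP-D3(BJ)/def2-SVP in the gas phase, and a barrier is counted from the reactant at its lowest located minimum. For this saddle point the calculation finds a 32.7 kcal/mol barrier in electronic energy above the reactant at its lowest located minimum at ωB97M-V/def2-TZVP//B3LYP-D3(BJ)/def2-SVP in the gas phase. On the height: the blind forecast of 28.0 kcal/mol for the barrier in electronic energy above the reactant at its lowest located minimum at ωB97M-V/def2-TZVP//B3LYP-D3(BJ)/def2-SVP in the gas phase lies 4.7 kcal/mol under the calculated value.

Next I walk through the kinds of energy. With zero-point energy I get a 31.2 kcal/mol barrier in electronic energy with zero-point energy above the reactant at its lowest located minimum at ωB97M-V/def2-TZVP//B3LYP-D3(BJ)/def2-SVP in the gas phase. Then the enthalpy: going from electronic energy to enthalpy at B3LYP-D3(BJ)/def2-SVP in the gas phase lowers the barrier, counted from the reactant at its lowest located minimum, by 1.9 kcal/mol. The harmonic free energy comes as a 32.5 kcal/mol barrier in free energy (harmonic, 1 atm) above the reactant at its lowest located minimum at ωB97M-V/def2-TZVP//B3LYP-D3(BJ)/def2-SVP in the gas phase. What about soft vibrations? After Grimme, each vibration's entropy is placed between that of a harmonic oscillator and that of a free rotor, closer to the rotor the softer the vibration, while zero-point energy and enthalpy stay harmonic. With that treatment I have a 32.0 kcal/mol barrier in free energy (low modes after Grimme, 1 atm) above the reactant at its lowest located minimum at ωB97M-V/def2-TZVP//B3LYP-D3(BJ)/def2-SVP in the gas phase. Changing the standard state leaves me with a 32.0 kcal/mol barrier in free energy (low modes after Grimme, 1 M) above the reactant at its lowest located minimum at ωB97M-V/def2-TZVP//B3LYP-D3(BJ)/def2-SVP in the gas phase.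

From where do I count? Another starting point is the end of the path itself, and from it the result is a 31.1 kcal/mol barrier in electronic energy above the minimum at the reactant end of the path at ωB97M-V/def2-TZVP//B3LYP-D3(BJ)/def2-SVP in the gas phase.

One item remains, the energy of the whole step. The blind forecast of -16.0 kcal/mol for the reaction energy in electronic energy between the separate, relaxed molecules of the two sides at ωB97M-V/def2-TZVP//B3LYP-D3(BJ)/def2-SVP in the gas phase lies 0.8 kcal/mol over the calculated value and counts as a hit.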